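`O=C[C@@]1(Cl)C[C@@H:8]2[CH:6]=[CH:2][C@H:1]1[C:3](=O)[O:9]2>>O=[C:3]=[O:9].O=C[C@@]1(Cl)C[CH:8]=[CH:6][CH:2]=[CH:1]1`

`O=C[C@]1(c2ccccc2)C[C@H:8]2[CH:6]=[CH:2][C@@H:1]1[C:3](=O)[O:9]2>>O=[C:3]=[O:9].O=C[C@]1(c2ccccc2)C[CH:8]=[CH:6][CH:2]=[CH:1]1`

The pair shown is made of two reactions of a single class: each time, from left to right as drawn, a retro-Diels-Alder loss of carbon dioxide from the bicyclic adduct of a 2-pyrone and an alkene.

The chloro member and the phenyl member start from the same bicyclic frame, and the same atoms do the work in both. C1 and C8 are the bridgeheads, and three bridges run between them. One is the alkene, C2 and C6 joined by a double bond. One is the lactone unit, C3 with its carbonyl oxygen, bonded to O9. The third is a two-carbon bridge: a methylene on C8 and a quaternary carbon on C1, and that quaternary carbon carries an aldehyde group.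

The right-hand side of each reaction holds two molecules: carbon dioxide and a cyclohexadiene. Carbon dioxide is made of C3 and O9 with the carbonyl oxygen. Two bonds break, C1-C3 and C8-O9, and with them the lactone bridge is gone. C1-C2 rises to a double bond, C6-C8 rises to a double bond, and C2-C6 drops to a single bond. In carbon dioxide, O9-C3 rises to a double bond.

The one group that differs stands on the quaternary carbon, beside the aldehyde group: a chlorine atom in the chloro member, a phenyl ring in the phenyl member. On the left-hand side that carbon is bonded directly to C1, which puts the group next to an atom whose bonds change, with the methylene between it and C8. On the right-hand side the group stands on the same ring carbon, next to C1 at one end of the diene.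

The four numbers rest on the structures optimised at B3LYP-D3(BJ)/def2-SVP, on which the harmonic frequencies are computed at the same level; right-hand side less left-hand side, taken between the separate, relaxed molecules of the two sides: that is either member's reaction energy; neither the level nor the medium changes: each number is a reaction energy at B3LYP-D3(BJ)/def2-SVP in the gas phase; reaction energies are ranked with their signs, the more negative being the lower, and not ranked at 1.0 kcal/mol or less apart; the zero-point-corrected energy of a molecule is its electronic energy together with what its harmonic vibrations hold at absolute zero.

In electronic energy, -7.2 kcal/mol is computed as the reaction energy of the chloro member, -4.8 kcal/mol as that of the phenyl member; the difference comes to 2.4 kcal/mol, and the lower value belongs to the chloro member.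

The chloro member's reaction energy in the zero-point-corrected energy amounts to -10.8 kcal/mol, the phenyl member's to -8.5 kcal/mol; the two differ by 2.3 kcal/mol, with the chloro member the lower.

The difference, the phenyl member's reaction energy less the chloro member's, is itself a reaction energy: that of a formal exchange, the phenyl member's reaction run forwards and the chloro member's run backwards.

The step from electronic energy to the zero-point-corrected energy changes the reaction energy of the chloro member by -3.6 kcal/mol and that of the phenyl member by -3.7 kcal/mol; the difference reads +2.4 kcal/mol in electronic energy and +2.3 kcal/mol in the zero-point-corrected energy and so changes by 0.1 kcal/mol.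

In this class, where 107 pairs of 109 reactions are counted, a reaction energy shifts by 3.7 kcal/mol in the median, a difference by 0.1 kcal/mol (sizes only); eight in ten differences change by 0.2 kcal/mol at most; a lower member can be named in electronic energy in 50 pairs: in the zero-point-corrected energy the same member is lower in 48, the other in none, and the call is too close in 2; this pair is one of the pairs counted for the class.

If a further pair from the class is to be judged, the difference in electronic energy is kept as the estimate in the zero-point-corrected energy, with 0.2 kcal/mol either way covering eight cases out of ten; in 48 of the 50 ranked pairs the lower member stays the same; for a single reaction energy the median shift is 3.7 kcal/mol: at least twice a difference's 0.1 kcal/mol; the 0.2 kcal/mol reflects how the differences scatter, not how accurate the harmonic treatment is.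

In this pair the difference changes by 0.1 kcal/mol, within the rule's 0.2 kcal/mol; the ranking is the same both times: the chloro member lies lower in electronic energy and in the zero-point-corrected energy.

How often such an estimate holds was counted on some computed cases of the class; for further cases it may hold less often.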